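Two bonds have to be made and two broken in `c1coc([C:3]2=[CH:9][CH2:4][CH2:12][CH:7]=[CH:6]2)c1.[CH:1]#[CH:5]>>c1coc(-[c:3]2[cH:6][cH:7][cH:12][cH:4][cH:9]2)c1.[CH2:1]=[CH2:5]`: H4-C1 and H12-C5 form, H4-C4 and C12-H12 break. As drawn, from left to right, this step is a transfer of two hydrogens from a cyclohexadiene to an alkyne, drawn as one step.

The six-membered ring of `[CH:7]1=[CH:6][C:3](c2ccco2)=[CH:9][CH2:4][CH2:12]1` carries a furan ring on C3, and C3-C9 and C7-C6 are drawn as its double bonds. C4 and C12 are bonded to each other, and each holds two hydrogens, of which H4 on C4 and H12 on C12 are the two that leave. In `[CH:1]#[CH:5]`, C1 and C5 are joined by a triple bond and hold one hydrogen each. H4 has to end on C1 and H12 on C5. On the right stands `[cH:12]1[cH:7][cH:6][c:3](-c2ccco2)[cH:9][cH:4]1`, where the same six ring atoms make a benzene ring with the furan ring still on C3, and C4-C12, C4-C9, C12-C7, C3-C9 and C7-C6 are bonds of that benzene ring. Beside it stands `[CH2:1]=[CH2:5]`, where C1-C5 is drawn as a double bond.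

Four bonds to hydrogen are the ones to follow, and each needs a length and an order. What follows is electronic energy at B3LYP-D3(BJ)/def2-SVP in the gas phase, with each barrier counted from the complex of the two partners, wherever nothing else is named. By bond order is meant the Wiberg bond order in the IAO basis. The atoms to watch are H4 and H12, with their bonds to C4, C12, C1 and C5. 26% into the stretch of the path in which the bonds change, the electronic energy at B3LYP-D3(BJ)/def2-SVP in the gas phase stands at 19.5 kcal/mol above the complex of the two partners; H4-C1 is 1.75 Å long (bond order 0.10), H12-C5 is 1.77 Å long (0.10), H4-C4 is 1.12 Å long (0.82), C12-H12 is 1.12 Å long (0.83).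

How high does the path go? The calculation finds a 26.4 kcal/mol barrier in electronic energy above the complex of the two partners at B3LYP-D3(BJ)/def2-SVP in the gas phase. Right beside it stands a 36.3 kcal/mol barrier in electronic energy above the complex of the two partners at ωB97M-V/def2-TZVP//B3LYP-D3(BJ)/def2-SVP in the gas phase.

Where does the transition state lie? The transition state is reached at 49% of the stretch of the path in which the bonds change. How far have the bond changes come at that point? Judged by how far the bond changes have come at the transition state, 34% on average (under 40% early, over 60% late), the transition state is early; the per cent of the stretch says where it lies on the way, which is another measure.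

Do H4-C1 and H12-C5 change together, or one after the other? Along the path H4-C1 and H12-C5 change together. And H4-C4 and C12-H12, the two bonds that break? Along the path H4-C4 and C12-H12 change together. Along the path the bonds change in one stage.

By what point of the stretch has H4-C1 made half of its change, and H4-C4? H4-C1 has made half of its change by 55% of the stretch of the path in which the bonds change, and H4-C4 has made half of its change by 55% of that stretch.

Now H4 and H12 once more, past the transition state. 51% into the stretch of the path in which the bonds change, the electronic energy at B3LYP-D3(BJ)/def2-SVP in the gas phase stands at 26.2 kcal/mol above the complex of the two partners; H4-C1 is 1.46 Å long (bond order 0.37), H12-C5 is 1.50 Å long (0.34), H4-C4 is 1.29 Å long (0.55), C12-H12 is 1.27 Å long (0.58). The path goes on beyond the point at 51% of that stretch: the energy there is still 82.0 kcal/mol above the minimum at the product end of the path. For the step as drawn, the calculation has a reaction energy that comes to -55.8 kcal/mol in electronic energy between the minima at the two ends of the path at B3LYP-D3(BJ)/def2-SVP in the gas phase.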